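How high is the barrier for this step, and what does its transition state look like?

Let us begin with what the forecaster could see, and what not. It saw the drawn structures, the bonds that change, the level and the medium, and it saw no length, no energy and no bond order from the calculation. The drawing in front of it was this: `Clc1ccc([N:4]=[N+:1]=[N-:2])cc1.O=C[CH:3]=[CH2:5]>>O=C[C@H:3]1[N:2]=[N:1][N:4](c2ccc(Cl)cc2)[CH2:5]1`. The step drawn here, read from left to right, is a 1,3-dipolar cycloaddition of an azide to an alkene. Partner A is `[N-:2]=[N+:1]=[N:4]c1ccc(Cl)cc1`, which bears N1, N2 and N4, and partner B is `[CH2:5]=[CH:3]C=O`, which bears C3 and C5.

Read the labels with me. N4 carries the ring with the chlorine on it, and N1 stands between N4 and N2. On the other molecule, C5 is the methylene end of the double bond and C3 carries the aldehyde group. Two bonds form, N4-C5 and N2-C3. They close a five-membered ring of N4, N1, N2, C3 and C5, and in the product N1 and N2 are joined by a double bond.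

From these structures the forecaster reasoned that the aldehyde group would pull electrons out of the double bond and leave C5 as the most electrophilic carbon. It expected the two ends of the ring closure to differ for that reason. It thought N4-C5 should be the shorter of the two forming bonds at the transition state, with N2-C3 the longer one. The forecaster judged both lengths to be distant from those of finished single bonds, and it concluded that the transition state should be central. The barrier was expected to hold the cost of distorting both partners, and the forecaster thought that counting from the weakly bound complex would add to it.

Now let us go through the calculation, one item at a time. The path runs in one stage. At the transition state the reacting atoms form a ring of five atoms, in the s-cis form, with the oxygen of the carbonyl group on C3 on the same side of its bond to C3 as the double bond C5-C3.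

How long is the bond from N4 to C5 at that point? The optimised structure has N4-C5 at 2.04 Å at the transition state. The forecast of 2.10 Å for N4-C5 turned out 0.06 Å too long, which counts as a hit. And the bond from N2 to C3? The same structure shows N2-C3 at 2.25 Å. The forecast of 2.30 Å for N2-C3 turned out 0.05 Å too long, which counts as a hit. For scale, the ring has N4-C5 at 1.46 Å at the product end of the path and N2-C3 at 1.49 Å.

How far have the bonds come, then? To answer that we need a measure, and by bond order is meant the Wiberg bond order in the IAO basis, by charge the IAO charge, at B3LYP-D3(BJ)/def2-SVP. The saddle point carries N4-C5 with a bond order of 0.39 at the transition state and N2-C3 with a bond order of 0.30. Inside the partners, the calculation shows N4-N1 with a bond order of 1.39, N2-N1 with a bond order of 2.13 and C5-C3 with a bond order of 1.48. N4-C5 has made 40% of its change in bond order, and N2-C3 has made 31% of its change in bond order. The two forming bonds have made 35% of their change in bond order on average, alongside a synchronicity of 0.87 at the transition state. The blind forecast that the transition state would be central does not hold: the transition state is early.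

That leaves the energy, the other part of your question. Unless something else is named, an energy here is an electronic energy at ωB97M-V/def2-TZVP on geometries from B3LYP-D3(BJ)/def2-SVP in the gas phase and a barrier is counted from the complex of the two partners. Start with reshaping, which takes 19.0 kcal/mol of electronic energy to distort partner A into its transition-state shape at B3LYP-D3(BJ)/def2-SVP in the gas phase. The other molecule asks for 7.1 kcal/mol of electronic energy to distort partner B into its transition-state shape at B3LYP-D3(BJ)/def2-SVP in the gas phase. Once both are in shape, they meet with an electronic interaction energy of -15.4 kcal/mol between the two distorted partners at the transition state at B3LYP-D3(BJ)/def2-SVP in the gas phase. Over the whole step there is a reaction energy of -24.8 kcal/mol in electronic energy between the minima at the two ends of the path at ωB97M-V/def2-TZVP//B3LYP-D3(BJ)/def2-SVP in the gas phase. Counted from the separated molecules, the computed path has a barrier that comes to 10.8 kcal/mol in electronic energy above the separated molecules at B3LYP-D3(BJ)/def2-SVP in the gas phase. Finally, the figure you asked for: the step has a barrier that comes to 20.1 kcal/mol in electronic energy above the complex of the two partners at ωB97M-V/def2-TZVP//B3LYP-D3(BJ)/def2-SVP in the gas phase. The blind forecast of 20.0 kcal/mol for the barrier in electronic energy above the complex of the two partners at ωB97M-V/def2-TZVP//B3LYP-D3(BJ)/def2-SVP in the gas phase turned out 0.1 kcal/mol too low, which counts as a hit.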